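Take the rings first: `C[c:6]1on[c:5]([CH3:2])[c:8]1-[c:4]1[cH:1]ccc(COc2ccc(CCC(=O)O)c(F)c2)[c:3]1F` (case A) joins a five-membered ring, with oxygen and nitrogen side by side, to a benzene ring through the single bond C8-C4. An ether link leads from that benzene ring to a further benzene ring carrying a fluorine and a propanoic acid chain. Around C8-C4 of case A, C6 bears a methyl group, C5 bears a methyl group, C1 bears a hydrogen and C3 bears a fluorine. Both energies and geometries rest on a neural network potential named OrbMol v2.

Now the second one. `Cc1cccc(NC(=O)c2n[n:11]([CH3:10])[c:13](-[c:9]3[cH:14]cc(F)c[c:15]3F)[c:16]2C)n1` (case B) joins a five-membered ring with two adjacent nitrogens to a benzene ring through C13-C9, and that benzene ring carries two fluorines. An amide on the five-membered ring leads to a methylpyridine. Next to the axis of case B, C16 bears a methyl group, N11 bears a methyl group, C14 bears a hydrogen and C15 bears a fluorine.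

The third one changes the joint. `C/N=C1\S/C(=C\c2c[c:18]([CH3:20])[n:23](-[c:24]3[cH:17]cc(F)c[c:22]3F)[c:19]2C)C(=O)N1CCOC` (case C) has a five-membered ring with N23 as its only nitrogen, and N23-C24 ties that atom straight to a benzene ring carrying two fluorines. A carbon bridge leads from the five-membered ring to a second five-membered ring holding sulfur. Next to the axis of case C, C22 bears a fluorine, C17 bears a hydrogen, C18 bears a methyl group and C19 bears a methyl group.

In each the step is a turn about the bond linking two aromatic rings, through the plane. How do the three barriers rank?

Follow the turning ring in each case, starting with case A. In the starting form the twist of one ring against the other of case A is about 50°, at the top of the barrier 0°, in the final form about 50°. At the top of the barrier C5 of case A faces C1 and C6 faces C3. At the top of the barrier, where C5 of case A meets C1, H2···H1 is down to 2.07 Å.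

Turn to case B. The twist about C13-C9 of case B goes from about 60° in the starting form to 0° at the top of the barrier and to about 60° in the final form. At the top of the barrier N11 of case B faces C14 and C16 faces C15. Where N11 of case B passes C14, the nearest approach is H10···H14 at 1.97 Å.

Finish with case C. At the top of the barrier the twist of one ring against the other of case C comes to 5°; it is about 75° in the starting form and about 75° in the final form. At the top of the barrier C18 of case C faces C17 and C19 faces C22. At the top of the barrier, where C18 of case C meets C17, H20···H17 is down to 1.85 Å.

Now for the energies. Counting starts at the starting minimum, in gas-phase electronic energy. The calculation yields a climb of 6.6 kcal/mol to the saddle point for case A and a 13.9 kcal/mol barrier for case B. It also places a saddle point 24.4 kcal/mol above the start for case C. Each barrier comes from one starting conformer only. End minus start of case A is 0.1 kcal/mol, too little to call one the lower. The end of case B lies at 0.0 kcal/mol against the start, which counts as level. The end of case C lies at 0.1 kcal/mol against the start, which counts as level.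

That gives the answer to your question. The barriers rise in the order case A, case B, case C. Keep the joints in view: case A and case B turn about a carbon-carbon bond, and case C turns about a nitrogen-carbon bond. These are different molecules, so a gap in barrier need not come from the axis alone. The far ends differ as well, with an acid chain in case A, a pyridine amide in case B and a sulfur-containing ring in case C. Each molecule has a single located transition state here, and others may exist. All three cases went through the same treatment. The potential was trained to match ωB97M-V with def2-TZVPD.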